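`C[C@@H:9]([OH:3])[C@H:7](N)[CH:1]=O`

A: Read the reactant as drawn, `N[C@H:7]([CH:1]=O)[C@H:9](O)[CH3:8]`. C7 carries the amino group and the aldehyde carbon C1. Its neighbour C9 carries the hydroxyl oxygen O3 and the methyl carbon C8.

B: Two groups on C9, then, and each can end up on C1?

A: That is the fork. In channel 2, `N[C@H:7]([CH:1]=O)[C@H:9](O)[CH3:8]>>N/[CH:7]=[CH:9]/O.O=[CH:1][CH3:8]`, C8-C1 forms while C9-C8 breaks and C7-C1 breaks. In channel 1, `C[C@@H:9]([OH:3])[C@H:7](N)[CH:1]=O>>C/[CH:9]=[CH:7]\N.O=[CH:1][OH:3]`, C1-O3 forms while C7-C1 breaks and C9-O3 breaks. In both drawings C9-C7 rises to a double bond, and in both the reacting atoms make a ring of four at the transition state.

B: What comes out on each side?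

A: Channel 2 gives `N/C=C/O` and `CC=O`. Channel 1 gives `C/C=C\N` and `O=CO`.

B: What would one say from the structures alone?

A: The forecaster reasoned that everything hangs on the migrating group. It thought the lone pairs of the oxygen could begin to bond to the aldehyde carbon while the bond of that oxygen to its old carbon was hardly stretched. It reasoned that the amino group would push electron density into the developing double bond, and that this push would help both breaking bonds. A methyl group, the forecaster argued, has no lone pair and would have to be handed over with little electronic help. The forecaster judged that the acid and its partner should be the more stable pair of products. The forecaster expected that channel 1 would have the lower barrier, with a large gap expected.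

B: Conventions before any energy, please.

A: For what follows, the level is B3LYP-D3/TZVP in the gas phase and the energies are given in electronic energy, unless something else is named; a barrier is counted from the reactant as the data set optimised it on its own. The energies are the RGD1 data set's own, at B3LYP-D3/TZVP; the set assigned each saddle point to its reaction with a trained classifier and reports no path followed from any of them at a DFT level; bond orders and charges are ours, at B3LYP-D3(BJ)/def2-SVP on the data set's geometries.

B: The two barriers?

A: The blind forecast that channel 1 would have the lower barrier holds: the barrier in electronic energy at B3LYP-D3/TZVP in the gas phase (above the reactant as the data set optimised it on its own) on channel 2, 79.9 kcal/mol, is higher than that on channel 1, 55.7 kcal/mol.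

B: And the size of the gap?

A: On that size, the blind forecast of 15.0 kcal/mol for the gap by which channel 1 would lie below the other, both barriers taken in electronic energy at B3LYP-D3/TZVP in the gas phase (above the reactant as the data set optimised it on its own), came out 9.2 kcal/mol too small.

B: State the difference itself.

A: In the calculation, the barrier in electronic energy at B3LYP-D3/TZVP in the gas phase (above the reactant as the data set optimised it on its own) of channel 2 lies 24.2 kcal/mol above that of channel 1. No winner is named among these channels: the data set holds further channels from this reactant that are not told here.

B: Now the saddle points. Channel 2 to begin with: how long are the three bonds?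

A: The optimised structure has 1.87 Å for C8-C1 and 2.31 Å for C9-C8 and 1.60 Å for C7-C1 at the transition state of channel 2.

B: How far has each come? Say what you count by.

A: A word on terms: by bond order is meant the Wiberg bond order in the IAO basis, by charge the IAO charge, at B3LYP-D3(BJ)/def2-SVP on the data set's geometries. Around the methyl group, C8-C1 is further along than C7-C1 at the transition state of channel 2, and at the transition state of channel 2, C7-C1 is less advanced than C9-C8.

B: Channel 1, the same questions.

A: Its saddle point shows 1.62 Å for C1-O3 and 1.80 Å for C7-C1 and 2.00 Å for C9-O3 at the transition state of channel 1. At this saddle point C9-O3 is longer than the hardly stretched bond that the forecaster pictured. For the bond to the aldehyde carbon, at the transition state of channel 1, C1-O3 is further along than C7-C1, and C9-O3 is further along than C7-C1 at the transition state of channel 1.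

B: What charge sits on the migrating atom in each?

A: The methyl carbon appears as C8 with a charge of -0.49 e at the transition state of channel 2, next to C1 with a charge of 0.18 e. The hydroxyl oxygen appears as O3 with a charge of -0.56 e at the transition state of channel 1, next to C1 with a charge of 0.34 e.

B: Where does each transition state stand between its two sides?

A: Here the transition state is central in both channels.

B: That leaves the reaction energies.

A: Side by side, the reaction energy in electronic energy at B3LYP-D3/TZVP in the gas phase (between the molecules of the two sides, each as the data set optimised it on its own) on channel 1, 3.0 kcal/mol, is lower than that on channel 2, 21.2 kcal/mol.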